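`C/[CH:1]=[CH:2]/[CH2:5][CH2:3]/[CH:8]=[CH:9]/c1ccc(F)cc1`

A methyl group sits on C1, and a fluorophenyl group sits on C9. C1 is double-bonded to C2 and C9 is double-bonded to C8, so the fluorophenyl ring stands directly on a double bond in the reactant. Between the two double bonds lie the methylene carbons C5 and C3, joined to one another.

The reaction as drawn is `C/[CH:1]=[CH:2]/[CH2:5][CH2:3]/[CH:8]=[CH:9]/c1ccc(F)cc1>>C[C@H:1]([CH:2]=[CH2:5])[C@@H:9](c1ccc(F)cc1)[CH:8]=[CH2:3]`. The new bond C1-C9 forms and C5-C3 breaks. C2-C5 rises to a double bond, and C3-C8 rises to a double bond. C1-C2 drops to a single bond, and C8-C9 drops to a single bond. In the product the methyl group and the fluorophenyl ring stand on the two saturated carbons C1 and C9, now bonded to each other.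

As drawn, from left to right, this step is a Cope rearrangement.

What would one expect from these structures alone? The forecaster reasoned that the fluorophenyl ring would lose its conjugation with C8-C9, so that the step would run uphill or about neutral. From this the forecaster concluded that the transition state would be late. The forecaster argued that the ring would stabilise radical character at C9, and that the breaking of C5-C3 would therefore run ahead of the formation of C1-C9. On the height, the forecaster reasoned that the boat shape would add a penalty. It thought that the lost conjugation and the fluorophenyl ring would push the barrier upward as well. The forecaster expected one stage, with a single transition state and no intermediate.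

Now to the calculation. The level is B3LYP-D3(BJ)/def2-SVP in the gas phase, the energies are given in electronic energy and a barrier is counted from the minimum at the reactant end of the path, unless something else is named. The path computed for this step runs through the boat saddle point, though the chair is lower in energy. By bond order is meant the Wiberg bond order in the IAO basis.

The bonds to watch are C1-C9 and C5-C3. 50% of the way along the stretch of the path in which the bonds change, the electronic energy at B3LYP-D3(BJ)/def2-SVP in the gas phase lies 39.5 kcal/mol above the minimum at the reactant end of the path; C1-C9 measures 2.35 Å (bond order 0.32), C5-C3 measures 2.41 Å (0.29).

Where does the transition state lie? The transition state is reached at 52% of the stretch of the path in which the bonds change.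

How far have C1-C9 and C5-C3 changed there? The blind forecast that the transition state would be late does not hold: the two forming and breaking bonds have made 54% of their change in bond order at the transition state, on average: by that measure (under 40% early, over 60% late) it is central; where it lies on the way, in per cent of the stretch, is another measure.

How high is the barrier? The calculation gives a barrier of 47.5 kcal/mol above the minimum at the reactant end of the path, in electronic energy at ωB97M-V/def2-TZVP//B3LYP-D3(BJ)/def2-SVP in the gas phase. Beside it stands a barrier of 39.5 kcal/mol above the minimum at the reactant end of the path, in electronic energy at B3LYP-D3(BJ)/def2-SVP in the gas phase. The blind forecast of 39.0 kcal/mol for the barrier in electronic energy above the minimum at the reactant end of the path at B3LYP-D3(BJ)/def2-SVP in the gas phase proved 0.5 kcal/mol too low, which counts as a hit.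

Which of C1-C9 and C5-C3 changes first? The blind forecast that C5-C3 would change before C1-C9 along the path holds: along the path C5-C3 changes before C1-C9. C5-C3 reaches half of its change at 36% of the stretch of the path in which the bonds change, and C1-C9 reaches half of its change at 62% of that stretch.

Now look at C1-C9 and C5-C3. 96% of the way along the stretch of the path in which the bonds change, the electronic energy at B3LYP-D3(BJ)/def2-SVP in the gas phase lies 25.2 kcal/mol above the minimum at the reactant end of the path; C1-C9 measures 1.75 Å (bond order 0.83), C5-C3 measures 2.83 Å (0.02).

At 96% of that stretch the path is not yet at its end: the energy there lies 17.2 kcal/mol above the minimum at the product end of the path. Next comes a reaction energy of 8.0 kcal/mol between the minima at the two ends of the path, in electronic energy at B3LYP-D3(BJ)/def2-SVP in the gas phase.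

How many stages does the path have? The blind forecast that the path would run in one stage holds: the path has a single stage.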